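One bond to make, one to break, in `C/[C:5](=[S+:9]/[CH2-:4])[CH3:6]>>C[C:5]([S:9][CH3:4])=[CH2:6]`: H6-C4 forms and H6-C6 breaks. The step drawn here, read from left to right, is a 1,4-shift of a hydrogen in a thiocarbonyl ylide, from an alkyl group on one ylide carbon to the other ylide carbon, giving a vinyl sulfide.

I read the rest off the drawing. C5 carries two methyl groups, and one of them is the C6 group that gives up H6. C5 is double-bonded to S9. S9 bears the positive formal charge and C4 the negative one. C4 is a methylene end. H6 has to pass from C6 to C4, and the chain between them runs through C5 and S9. Then C6-C5 rises to a double bond and C5-S9 drops to a single bond. The product carries no formal charges.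

Now I fix the geometry. The saddle point and the minima on both sides were optimised at B3LYP-D3(BJ)/def2-SVP, and each other level is a single point on those geometries. Three questions are open. What happens to the barrier when I change the level? How high is it at each level? How far apart do the two sides lie?

One convention comes before any energy: barriers are counted from the reactant at its lowest located minimum; unless something else is named they are given in electronic energy, in the gas phase, at B3LYP-D3(BJ)/def2-SVP.

I take the shifts now, one level at a time. Going from B3LYP-D3(BJ)/def2-SVP to B3LYP-D3(BJ)/def2-TZVP//B3LYP-D3(BJ)/def2-SVP, in electronic energy in the gas phase, raises the barrier, counted from the reactant at its lowest located minimum, by 3.0 kcal/mol. I note that and change the name of the level. Going from B3LYP-D3(BJ)/def2-SVP to M06-2X/6-311+G(d,p)//B3LYP-D3(BJ)/def2-SVP, in electronic energy in the gas phase, moves the barrier, counted from the reactant at its lowest located minimum, by 0.4 kcal/mol, which counts as about the same. One shift remains. Going from B3LYP-D3(BJ)/def2-SVP to M06-2X/def2-TZVP//B3LYP-D3(BJ)/def2-SVP, in electronic energy in the gas phase, raises the barrier, counted from the reactant at its lowest located minimum, by 3.8 kcal/mol.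

Now the barriers themselves. The barrier in electronic energy above the reactant at its lowest located minimum in the gas phase, always with the saddle point and the minima on both sides as optimised at B3LYP-D3(BJ)/def2-SVP, comes to 16.7 kcal/mol at B3LYP-D3(BJ)/def2-SVP, 19.7 kcal/mol at B3LYP-D3(BJ)/def2-TZVP, 17.1 kcal/mol at M06-2X/6-311+G(d,p), 20.5 kcal/mol at M06-2X/def2-TZVP and 17.8 kcal/mol at PBE0-D3(BJ)/def2-TZVP.

That leaves the two sides of the reaction. I start from a reaction energy in electronic energy between the separate, relaxed molecules of the two sides at B3LYP-D3(BJ)/def2-SVP in the gas phase that comes to -36.9 kcal/mol. Next I write down a reaction energy in electronic energy between the separate, relaxed molecules of the two sides at B3LYP-D3(BJ)/def2-TZVP//B3LYP-D3(BJ)/def2-SVP in the gas phase that comes to -34.2 kcal/mol. Then I take a reaction energy in electronic energy between the separate, relaxed molecules of the two sides at M06-2X/6-311+G(d,p)//B3LYP-D3(BJ)/def2-SVP in the gas phase that comes to -41.6 kcal/mol, and after it a reaction energy in electronic energy between the separate, relaxed molecules of the two sides at M06-2X/def2-TZVP//B3LYP-D3(BJ)/def2-SVP in the gas phase that comes to -37.1 kcal/mol. The list closes with a reaction energy in electronic energy between the separate, relaxed molecules of the two sides at PBE0-D3(BJ)/def2-TZVP//B3LYP-D3(BJ)/def2-SVP in the gas phase that comes to -33.5 kcal/mol.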